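What can I read off this step from its structures, and what number belongs to it?

Start with the groups at the two ends of the chain in the reaction as drawn: `C[C:3](=[CH2:4])[N-:2][N+:6]#[C:5]c1cc(F)cc(F)c1>>C[C:3]1=[N:2][N:6]=[C:5](c2cc(F)cc(F)c2)[CH2:4]1`.

As drawn, from left to right, this step is a 1,5-electrocyclisation of an N-vinyl nitrile imine.

On the left stands one open-chain molecule. C4 is a terminal methylene carbon with two hydrogens, and it is double-bonded to C3. C3 bears a methyl group. At the far end of the chain, C5 bears a phenyl ring with a fluorine atom at each of its two meta positions. Two nitrogens lie between C3 and C5. N2 carries the formal negative charge and N6 the formal positive charge, and C5-N6 is drawn as a triple bond. Along the chain, C4 and C5 stand four bonds apart.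

On the right stands one neutral molecule with a five-membered ring, made up of C3, N2, N6, C5 and C4, in which the two nitrogens are adjacent. The one new bond is C5-C4, and it closes that ring. The drawing shows no bond that breaks outright, and no atom leaves. C3-C4 drops to a single bond. N2-C3 rises to a double bond. C5-N6 is drawn as a double bond on the right. Neither nitrogen carries a formal charge on that side.

Each reaction energy is the difference between the reactant and the product, each at its lowest located minimum: what the product side has, less what the reactant side has; the class is one in which one molecule becomes another; a single level serves throughout, B3LYP-D3(BJ)/def2-SVP in the gas phase, for geometries and harmonic frequencies too; free energies are for ideal gases at 298.15 K, each species at 1 atm. The correction of this step is +3.5 kcal/mol: its reaction energy is -41.2 kcal/mol in electronic energy and -37.7 kcal/mol in free energy. This correction is made of +0.7 kcal/mol in zero-point energy and thermal enthalpy and +2.8 kcal/mol in the entropy term. Leaving the class aside and counting all 14,077 computed steps in which one molecule becomes another, none larger than 26 non-hydrogen atoms, the corrections centre on a median of 0.0 kcal/mol, with four in five between -1.7 kcal/mol and +2.8 kcal/mol; where no class is known, nothing is added to the electronic reaction energy; keep a margin of 2.8 kcal/mol. In this class by itself 133 steps are counted: a median correction of +3.5 kcal/mol, with four in five from +2.4 kcal/mol to +4.0 kcal/mol; this step lies inside that range. The reaction energy in free energy of a further step of this class is estimated by its electronic reaction energy plus 3.5 kcal/mol, the margin being 1.1 kcal/mol, as far as that range reaches from the median; the margins told here describe the correction's spread, not the reaction energy's accuracy. This step by the coarser rule: -41.2 kcal/mol unchanged, against -37.7 kcal/mol from the calculation, a gap of 3.5 kcal/mol, outside that rule's margin of 2.8 kcal/mol. The class's rule on this step: -41.2 kcal/mol plus 3.5 kcal/mol gives -37.7 kcal/mol, which is the computed value to the tenth; on this step the class's rule is the closer of the two. This step's electronic reaction energy is better taken from ωB97M-V/def2-TZVP, which on the same geometries gives -52.9 kcal/mol.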